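`Fc1cccc(S[C:8]([O:7][CH2:5][CH:9]=[CH2:1])=[S:3])c1`

A: At the saddle point the reacting atoms form a ring of six, a chair: S3, C8, O7, C5, C9 and C1. The step, as drawn, is `Fc1cccc(S[C:8]([O:7][CH2:5][CH:9]=[CH2:1])=[S:3])c1>>Fc1cccc(S[C:8](=[O:7])[S:3][CH2:1][CH:9]=[CH2:5])c1`.

B: Reading the two sides, which bonds change?

A: S3-C1 forms and O7-C5 breaks. C8-O7 rises to a double bond and S3-C8 drops to a single bond. C5-C9 rises to a double bond and C9-C1 drops to a single bond.

B: What do we call the step?

A: The step drawn here, read from left to right, is a concerted [3,3] rearrangement of an O-allylic thiono compound to the S-allylic thiolo compound.

B: Where were the structures found?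

A: The saddle point and the minima on both sides were optimised at B3LYP-D3(BJ)/def2-SVP, in the gas phase. Every other level here is a single point on those geometries.

B: Then three things are open. How high is the barrier at the level of the geometries? What does each of the other levels give? How far does each of those stand from that starting level?

A: We need a convention for that: energies are given in electronic energy at B3LYP-D3(BJ)/def2-SVP in the gas phase, unless something else is named, and a barrier is counted from the reactant at its lowest located minimum. The calculation has a 26.2 kcal/mol barrier above the reactant at its lowest located minimum, in electronic energy at B3LYP-D3(BJ)/def2-SVP in the gas phase.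

B: Now the other levels, one functional after another, one basis set after another.

A: The opening single point gives a 29.5 kcal/mol barrier above the reactant at its lowest located minimum, in electronic energy at PBE0-D3(BJ)/def2-SVP//B3LYP-D3(BJ)/def2-SVP in the gas phase. The next one brings a 27.8 kcal/mol barrier above the reactant at its lowest located minimum, in electronic energy at PBE0-D3(BJ)/def2-TZVP//B3LYP-D3(BJ)/def2-SVP in the gas phase.

B: And the remaining functional?

A: One single point gives a 33.5 kcal/mol barrier above the reactant at its lowest located minimum, in electronic energy at ωB97X-D/def2-SVP//B3LYP-D3(BJ)/def2-SVP in the gas phase. The other brings a 31.6 kcal/mol barrier above the reactant at its lowest located minimum, in electronic energy at ωB97X-D/def2-TZVP//B3LYP-D3(BJ)/def2-SVP in the gas phase.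

B: What lies between the two ends of the step, at these levels?

A: The starting point is a reaction energy between the reactant and the product, each at its lowest located minimum, in electronic energy at B3LYP-D3(BJ)/def2-SVP in the gas phase that comes to -12.4 kcal/mol. The next two single points return a reaction energy between the reactant and the product, each at its lowest located minimum, in electronic energy at PBE0-D3(BJ)/def2-SVP//B3LYP-D3(BJ)/def2-SVP in the gas phase that comes to -12.2 kcal/mol and a reaction energy between the reactant and the product, each at its lowest located minimum, in electronic energy at PBE0-D3(BJ)/def2-TZVP//B3LYP-D3(BJ)/def2-SVP in the gas phase that comes to -14.6 kcal/mol. The remaining two return a reaction energy between the reactant and the product, each at its lowest located minimum, in electronic energy at ωB97X-D/def2-SVP//B3LYP-D3(BJ)/def2-SVP in the gas phase that comes to -11.5 kcal/mol and a reaction energy between the reactant and the product, each at its lowest located minimum, in electronic energy at ωB97X-D/def2-TZVP//B3LYP-D3(BJ)/def2-SVP in the gas phase that comes to -13.9 kcal/mol.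

B: Back to the barriers. How far does each level stand from the level of the geometries, in that order of levels?

A: Taking them in turn, with B3LYP-D3(BJ)/def2-SVP as the reference, PBE0-D3(BJ)/def2-SVP//B3LYP-D3(BJ)/def2-SVP gives a barrier, counted from the reactant at its lowest located minimum, that is 3.3 kcal/mol higher, in electronic energy in the gas phase. Next, with B3LYP-D3(BJ)/def2-SVP as the reference, PBE0-D3(BJ)/def2-TZVP//B3LYP-D3(BJ)/def2-SVP gives a barrier, counted from the reactant at its lowest located minimum, that is 1.6 kcal/mol higher, in electronic energy in the gas phase.

B: And the remaining two?

A: For the first of them, with B3LYP-D3(BJ)/def2-SVP as the reference, ωB97X-D/def2-SVP//B3LYP-D3(BJ)/def2-SVP gives a barrier, counted from the reactant at its lowest located minimum, that is 7.3 kcal/mol higher, in electronic energy in the gas phase. For the second, with B3LYP-D3(BJ)/def2-SVP as the reference, ωB97X-D/def2-TZVP//B3LYP-D3(BJ)/def2-SVP gives a barrier, counted from the reactant at its lowest located minimum, that is 5.4 kcal/mol higher, in electronic energy in the gas phase.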